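In the nitrone `C=C/[CH:4]=[N+:9](/C)[O-:5]`, C4 carries a vinyl group and one hydrogen and is double-bonded to N9; N9 bears a methyl group, a formal positive charge and O5, which has a formal negative charge. In the alkene `C[C:6](C=O)=[CH2:8]`, C6 carries a methyl group and a formyl group, and its double bond runs to C8, a methylene end. The reaction as drawn is `C=C/[CH:4]=[N+:9](/C)[O-:5].C[C:6](C=O)=[CH2:8]>>C=C[C@@H:4]1[N:9](C)[O:5][C@@:6](C)(C=O)[CH2:8]1`. The step drawn here, read from left to right, is a 1,3-dipolar cycloaddition of a nitrone to an alkene. In this drawing C4-C8 forms and O5-C6 forms, so C4 is joined to the methylene end and O5 to the carbon with the two substituents. C4-N9 drops to a single bond, and C8-C6 drops to a single bond. The product ring holds five atoms: C4, C8, C6, O5 and N9. The vinyl group stays on C4, the methyl and formyl groups stay on C6, and the methyl group stays on N9; all of them are substituents of the new ring. N9 and O5 carry no formal charge in the product, and C4 and C6 are drawn as stereocentres. The transition state treated here has the shape endo, with the formyl group as reference group, and s-cis.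

Here the level is B3LYP-D3(BJ)/def2-SVP in the gas phase, energies are told in electronic energy and a barrier is measured from the complex of the two partners, save where something else is named. Bond orders are Wiberg bond orders in the IAO basis. The atoms to watch along the path are C4 with C8 and O5 with C6, and the point at 1% of the stretch of the path in which the bonds change has an electronic energy at B3LYP-D3(BJ)/def2-SVP in the gas phase of 4.6 kcal/mol above the complex of the two partners, with 2.67 Å for C4-C8 (bond order 0.07), 2.56 Å for O5-C6 (0.05). Where does the transition state lie? The transition state comes at 45% of the stretch of the path in which the bonds change. Judged by how far the bond changes have come, the transition state is early. How high does it stand? The calculation gives a barrier that comes to 15.3 kcal/mol in electronic energy above the complex of the two partners at B3LYP-D3(BJ)/def2-SVP in the gas phase. Beside it stands a barrier that comes to 18.2 kcal/mol in electronic energy above the complex of the two partners at ωB97M-V/def2-TZVP//B3LYP-D3(BJ)/def2-SVP in the gas phase. Which of the two new bonds has come further at that saddle point? At the transition state, C4-C8 is further along than O5-C6. Do C4-C8 and O5-C6 change together or one after the other? Along the path C4-C8 changes before O5-C6. C4-C8 is half changed at 45% of the stretch of the path in which the bonds change, and O5-C6 is half changed at 67% of that stretch. The path runs in one stage. Back at C4, C8, O5 and C6, the point at 100% of the stretch of the path in which the bonds change has an electronic energy at B3LYP-D3(BJ)/def2-SVP in the gas phase of 5.7 kcal/mol below the complex of the two partners, with 1.57 Å for C4-C8 (bond order 0.95), 1.56 Å for O5-C6 (0.83). The point at 100% of that stretch is not the path's end: its energy stands 4.3 kcal/mol above the minimum at the product end of the path. The step has a reaction energy of -10.0 kcal/mol in electronic energy between the minima at the two ends of the path at B3LYP-D3(BJ)/def2-SVP in the gas phase. On the same geometries the more reliable ωB97M-V/def2-TZVP gives this step a reaction energy of -20.0 kcal/mol.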